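`CC[C:1]#[N+:5][O-:7].CO/[CH:9]=[CH:4]/C=O>>CC[C:1]1=[N:5][O:7][C@H:9](OC)[C@H:4]1C=O`

`CC[C:1]#[N+:5][O-:7].O=C/[CH:4]=[CH:9]/C(F)(F)F>>CC[C:1]1=[N:5][O:7][C@H:9](C(F)(F)F)[C@H:4]1C=O`

As drawn, from left to right, either reaction is a 1,3-dipolar cycloaddition of a nitrile oxide to an alkene.

The nitrile oxide is the same in the methoxy member and the trifluoromethyl member: propionitrile oxide, a chain of C1, N5 and O7 with an ethyl group on C1, a positive charge on N5 and a negative charge on O7. The other partner has the same core in both members: a carbon-carbon double bond C4-C9, trans as drawn, with an aldehyde group on C4. Two bonds form: C1-C4 joins the carbon of the nitrile oxide to the alkene carbon that holds the aldehyde, and O7-C9 joins its oxygen to the other alkene carbon. No bond breaks. C4-C9 drops to a single bond, and the triple bond C1-N5 becomes a double bond. The one change is the group on C9: a methoxy group, bonded through its oxygen, in the methoxy member, and a trifluoromethyl group, bonded through its carbon, in the trifluoromethyl member. C9 is an atom that gains a bond, and it is also next to C4. Each product is a five-membered isoxazoline ring of C1, N5, O7, C9 and C4, with the ethyl group on C1, the aldehyde on C4 and the changed group on C9; C4 and C9 are stereocentres as drawn.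

The energies at both levels rest on the geometries optimised at B3LYP-D3(BJ)/def2-SVP; both members' barriers are counted from the separated molecules; two barriers that lie 1.0 kcal/mol or less apart count as too close to call; every barrier below is an electronic energy in the gas phase.

At B3LYP-D3(BJ)/def2-SVP, the methoxy member has a barrier of 6.2 kcal/mol and the trifluoromethyl member one of 2.8 kcal/mol; the gap is 3.4 kcal/mol, and the lower barrier is the trifluoromethyl member's.

The barriers at ωB97M-V/def2-TZVP are 10.3 kcal/mol for the methoxy member and 7.0 kcal/mol for the trifluoromethyl member; the gap is 3.3 kcal/mol, and the lower barrier is the trifluoromethyl member's.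

With the change of level the methoxy member's barrier moves by +4.1 kcal/mol and the trifluoromethyl member's by +4.2 kcal/mol; with its sign, as the trifluoromethyl member's barrier less the methoxy member's, the gap reads -3.4 kcal/mol and then -3.3 kcal/mol: a move of 0.1 kcal/mol.

Over 781 counted pairs, made of 884 reactions of this class, the sizes of the moves have these medians: 4.8 kcal/mol for a barrier, 0.3 kcal/mol for a gap; for eight of ten gaps the move is 0.6 kcal/mol or less; counted over the 445 pairs whose gap is called at B3LYP-D3(BJ)/def2-SVP: the same order at ωB97M-V/def2-TZVP in 409, the other order in none, too close to call in 36; this pair is among those counted.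

Where a further pair of the class comes in, the estimate of the gap at ωB97M-V/def2-TZVP is the gap at B3LYP-D3(BJ)/def2-SVP, to within 0.6 kcal/mol in eight cases of ten; a barrier by itself moves by 4.8 kcal/mol in the median, at least twice as far as a gap (0.3 kcal/mol); these numbers leave aside how near either level comes to the truth.

With 0.1 kcal/mol, the move of this pair's gap lies within the allowance of 0.6 kcal/mol; the trifluoromethyl member has the lower barrier at B3LYP-D3(BJ)/def2-SVP and at ωB97M-V/def2-TZVP alike: the order holds.

How often such an estimate holds was counted on some computed cases of the class; for further cases it may hold less often.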